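`O=[c:1]1[o:8][n:9][c:2](-[c:6]2ccc(OC(F)(F)F)o2)[o:4]1`

C2 carries a furan ring through C6, and a trifluoromethoxy group sits on the furan carbon on the other side of its ring oxygen. Next to C2 stand N9 and O4, members of a five-membered ring that also holds O8 and C1. C1 bears a carbonyl oxygen and is flanked by O4 and O8. The reaction as drawn is `O=[c:1]1[o:8][n:9][c:2](-[c:6]2ccc(OC(F)(F)F)o2)[o:4]1>>O=[C:1]=[O:8].FC(F)(F)Oc1cc[c:6]([N:9]=[C:2]=[O:4])o1`.

The step drawn here, read from left to right, is a loss of carbon dioxide from a dioxazolone to an isocyanate (the Lossen type).

Three bonds break and one forms: N9-O8 breaks, C1-O4 breaks, C6-C2 breaks and C6-N9 forms. C1 leaves with O8 and its carbonyl oxygen as carbon dioxide, while C2 stays with N9 and O4 in the isocyanate.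

From these structures the forecaster reasoned that the weak N9-O8 bond would be the trigger, so the ring opening should come first. The barrier should lie in the range of thermal extrusions of carbon dioxide from such rings. With the ring bonds breaking first and the migration of C6 coming next, the path should run in two recognisable stages. The electron-rich furyl carbon should begin bonding to N9 before C6-C2 has broken to any great degree. The forecaster judged the transition state to be early, since the migration would remain incomplete at the saddle.

Now for the path, from the reactant end. Energies are given in electronic energy at B3LYP-D3(BJ)/def2-SVP in the gas phase and a barrier is counted from the minimum at the reactant end of the path, unless something else is named. Charges are IAO charges and bond orders are Wiberg bond orders in the IAO basis. The bonds to look at are N9-O8 and C1-O4 in the ring, with C6-N9 and C6-C2 beside them. 25% of the way along the stretch of the path in which the bonds change, the electronic energy at B3LYP-D3(BJ)/def2-SVP in the gas phase lies 38.5 kcal/mol above the minimum at the reactant end of the path; C6-N9 measures 2.16 Å (bond order 0.13), C6-C2 measures 1.49 Å (0.93), N9-O8 measures 1.82 Å (0.51), C1-O4 measures 1.93 Å (0.35).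

Where does the transition state lie? The transition state lies at 31% of the stretch of the path in which the bonds change. The blind forecast that the transition state would be early does not hold: early or late is judged here by the bond orders: on average the four forming and breaking bonds have come 43% of their way at the transition state (early under 40%, late over 60%), which makes it central; the place on the way, in per cent of the stretch, is a second measure.

How high is that saddle? The calculation gives a 43.3 kcal/mol barrier at ωB97M-V/def2-TZVP//B3LYP-D3(BJ)/def2-SVP in the gas phase, in electronic energy, above the minimum at the reactant end of the path. The path's own profile has a 39.9 kcal/mol barrier at B3LYP-D3(BJ)/def2-SVP in the gas phase, in electronic energy, above the minimum at the reactant end of the path. The blind forecast of 29.0 kcal/mol for the barrier in electronic energy above the minimum at the reactant end of the path at B3LYP-D3(BJ)/def2-SVP in the gas phase came out 10.9 kcal/mol too low.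

Do the bonds change together or one after the other? Along the path C6-C2 lags behind N9-O8. The blind forecast that the path would run in two stages does not hold: along the path the bonds change in one stage.

Then the pair at C6, namely C6-N9 and C6-C2. The forecast that C6-N9 would change before C6-C2 along the path stays open: the calculation does not settle it.

One more point of the path concerns these same two bonds. 100% of the way along the stretch of the path in which the bonds change, the electronic energy at B3LYP-D3(BJ)/def2-SVP in the gas phase lies 20.8 kcal/mol below the minimum at the reactant end of the path; C6-N9 measures 1.41 Å (bond order 0.98), C6-C2 measures 2.04 Å (0.08), N9-O8 measures 2.73 Å (0.00), C1-O4 measures 2.59 Å (0.01).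

The point at 100% of that stretch is not the path's end: its energy stands 29.2 kcal/mol above the minimum at the product end of the path. The calculation finds a -50.0 kcal/mol reaction energy at B3LYP-D3(BJ)/def2-SVP in the gas phase, in electronic energy, between the minima at the two ends of the path.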